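Have a look at this one: `Cc1cc2c[c:9]([C:5](=O)[N:1]3[CH2:7][CH2:3][CH2:6][C@H:2]([c:4]4nc5ccccc5[nH]4)[CH2:8]3)ccc2o1`. Start at the far end, at the methyl group on the furan half of the benzofuran, next to the ring oxygen. Walk across the fused rings to the benzene half, where C9 carries the carbonyl carbon C5. C5 holds its oxygen and bonds to N1, which makes this an amide, and N1 is also a member of a saturated ring. Follow that ring round from N1 through C7, C3, C6, C2 and C8 and you arrive back at N1. C2 is the one ring carbon with a substituent, the benzimidazole, attached through C4. Those ring atoms are the moving part. The motion is a piperidine ring moving out of its chair. The chair is the one in which C4 on C2 is axial. A chair with an axial group need not be the lower of the ring's two chairs. OrbMol v2 (a neural network potential) gave both energies and geometries. The forecaster worked from the drawing alone.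

The forecaster began from a plain saturated ring of this kind, with its usual cost for passing the half-chair-like crest and its usual height for the twist-boat, and then adjusted both for this molecule. N1 was read as an amide nitrogen, nearly planar and conjugated with C5, which flattened the ring at that corner and paid for part of the torsional strain of the crest in advance, lowering both figures a little. The amide plane was expected to stay intact, with the carbonyl and the aryl group hardly turning, while C3, C6 and C2 carried most of the motion. The start also looked like the poorer chair, for the benzimidazole on C2 sat axial, against the axial hydrogen on C3 and near the amide group. Twisting was thought to swing C4 towards a pseudo-equatorial position and relieve those contacts, taking more off the end state than off the crest. One effect pulled the other way: in the gas phase the ring hydrogen of the axial benzimidazole might sit near the amide oxygen and give the start a weak stabilising contact, though the flexible ring could probably keep part of it by rotating C4. On balance the forecaster settled on a barrier a little below the usual value and a fairly low-lying twist-boat.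

Here is what the calculation found. The ring begins as a chair and finishes as a twist-boat. At the transition state the ring's puckering amplitude comes to 0.59 Å; it is 0.56 Å in the chair and 0.77 Å in the twist-boat. At the transition state the twist about C5-N1 (zero when flat) comes to about 10°. The total of the bond angles around N1 is about 360° in the chair, 357° in the transition structure and about 355° in the twist-boat. The potential aims to copy ωB97M-V in def2-TZVPD. Now to the energies. Gas-phase electronic energy is meant, measured from the starting form. The ring crosses a 9.9 kcal/mol barrier on its way out of the chair. The path began from one initial conformer. The second minimum sits 5.9 kcal/mol above the first, leaving 4.0 kcal/mol for the reverse step. The forecast of 9.5 kcal/mol for the barrier ended up 0.4 kcal/mol too low. The guess of 3.8 kcal/mol for end minus start was 2.1 kcal/mol too low. Other ways out of this chair, and the other chair, were not computed.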